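The bonds to make and break can be read straight off the labelled reaction: `C[C:6](=O)[O:7]/[CH:5]=[CH:3]\[CH:8]=[N:1]\C1CCCC1>>C[C:6](=O)[N:1](C1CCCC1)/[CH:8]=[CH:3]\[CH:5]=[O:7]`. N1-C6 has to be made and O7-C6 has to be broken. As drawn, from left to right, this step is a 1,5-shift of an acyl group from oxygen to nitrogen.

The starting molecule is an enol acetate and an imine in one piece. C6 is the acetyl carbon: it bears a methyl group and a doubly bonded oxygen, and its third partner is O7. O7 is bonded to C5, one end of the C3-C5 double bond. C3 carries C8, and C8 is the imine carbon, doubly bonded to N1. N1 bears the cyclopentyl group and no hydrogen. C5, C3 and C8 each carry one hydrogen. Neither structure has a formal charge. As drawn, O7 and C8 are cis across the C3-C5 double bond, and the cyclopentyl group is trans to C3 across the N1-C8 double bond. O7, C5, C3, C8 and N1 make an open chain of five atoms, with the acetyl group on the oxygen end. The cyclopentyl group is a saturated ring of five carbons, and none of its bonds changes. The methyl group and the carbonyl oxygen stay on C6.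

Along the chain, N1-C8 drops to a single bond, C3-C8 rises to a double bond, C3-C5 drops to a single bond, and C5-O7 rises to a double bond. The product has an amide at N1, which now bears the acetyl group, the cyclopentyl group and C8. At the other end it has an aldehyde, with O7 as the carbonyl oxygen on C5. The new C3-C8 double bond is drawn cis, with N1 and C5 on the same side.

Electronic energies in the gas phase, barriers from the reactant at its lowest located minimum; both levels on geometries from B3LYP-D3(BJ)/def2-SVP. 20.0 kcal/mol at B3LYP/def2-SVP, 14.4 kcal/mol at B3LYP-D3(BJ)/def2-SVP: this step's barrier moves by -5.6 kcal/mol between the two. In its class, 106 steps computed alike, the same change comes to -2.7 kcal/mol in the median and to between -4.8 kcal/mol and -0.7 kcal/mol in eight of ten: this step lies under the lower end of that span. For a next step of this class computed alike: add the class's median to the barrier at B3LYP/def2-SVP and allow for 2.1 kcal/mol: in eight of ten or more of these steps the sum lay that near the barrier at B3LYP-D3(BJ)/def2-SVP. This step's own sum, 17.3 kcal/mol, misses its barrier at B3LYP-D3(BJ)/def2-SVP by 2.9 kcal/mol: more than the allowance; with nothing added the two barriers lie 5.6 kcal/mol apart; this step is one of the 106 steps counted.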